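Start with the groups around the reacting atoms in `CC[S@:8](=O)C1OCCO1.C[C:6](=[O:3])[O:1][OH:5]>>CC[S@:8](=O)(C1OCCO1)=[O:5].C[C:6]([OH:3])=[O:1]`. In the sulfoxide `CC[S@:8](=O)C1OCCO1`, sulfur S8 carries an ethyl group, a doubly bonded oxygen and a carbon of a five-membered ring. That ring carbon stands between the two ring oxygens and bears one hydrogen. The peracid `C[C:6](=[O:3])[O:1][OH:5]` has a methyl group on C6, and C6 holds a double bond to O3 and a single bond to O1. O1 is tied to O5, and O5 carries H5, the one hydrogen of the peroxide end.

As drawn, from left to right, this step is an oxidation of a sulfoxide to a sulfone by a peracid. The barrier is computed for the neutral sulfoxide and the neutral peracid in the gas phase, so it gives no rate, and this step alone does not show how a sulfoxide compares with its sulfide.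

O5 is the atom that changes partners. The S8-O5 bond forms, and the O5-O1 bond breaks. The O5-H5 bond breaks too, and H5 passes to O3, where the H5-O3 bond forms. At the other end of the peracid, C6-O3 drops to a single bond and O1-C6 rises to a double bond. In `CC[S:8](=O)(=[O:5])C1OCCO1`, S8 now bears two doubly bonded oxygens, O5 being the new one. In `C[C:6](=[O:1])[OH:3]`, O3 is now the hydroxyl oxygen.

Both barriers count from the separated molecules, at B3LYP-D3(BJ)/def2-SVP, with geometries and harmonic frequencies of that level, as ideal gases at 298.15 K and 1 atm each; in this class two molecules meet at the saddle point. To reach a free energy of activation the electronic barrier is corrected for zero-point energy, for thermal enthalpy and, through minus the temperature times its change, for entropy. In electronic energy the barrier is 3.5 kcal/mol, in free energy 14.5 kcal/mol: this step's correction comes to +11.0 kcal/mol. +11.0 kcal/mol is the entropy term by itself: where two molecules moved and turned freely, one unit does so at the saddle point, and the rest has become vibration. The class is counted over 53 steps: their median correction is +11.0 kcal/mol, and four in five of them fall between +10.4 kcal/mol and +11.7 kcal/mol; the step told here lies inside that range. Adding 11.0 kcal/mol to the electronic barrier of each of these steps gave the one in free energy to within 0.7 kcal/mol in at least four cases in five: the margin to keep. Checked on this step itself: 14.5 kcal/mol from the rule, 14.5 kcal/mol from the calculation, a distance of 0.0 kcal/mol, inside the margin.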